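`C[NH:8]O.C=[CH:6][C:9](N)=O`

Notes to self, reading the drawing: the nitrogen N8 carries a methyl group, a hydroxyl group and the hydrogen H8, while the carbonyl carbon C9 carries an amino group and the vinyl carbon C6, which has one hydrogen of its own and a double bond to a methylene end. As drawn, the step is `C[NH:8]O.C=[CH:6][C:9](N)=O>>C[N:8](O)[C:9](N)=O.C=[CH2:6]`. What changes in this step is this: a carbon-hydrogen bond forms, a carbon-nitrogen bond forms, a carbon-carbon bond breaks and a hydrogen-nitrogen bond breaks; the class of this step holds steps that start from two molecules, taken from a public data set and computed anew, that share one pattern of such changes with it. Membership goes by the changing bonds and by which of them share an atom, not by what else the molecules bear; the largest member has 10 non-hydrogen atoms. One partner, `C[NH:8]O`, is a hydroxylamine with a methyl group on its nitrogen; the other, `C=[CH:6][C:9](N)=O`, is acrylamide, a primary amide with the vinyl group on its carbonyl carbon. Neither molecule carries a formal charge. The hydrogen H8 passes from N8 to C6: N8-H8 breaks and H8-C6 forms. The amide carbon changes partner in the same step: C9-C6 breaks and N8-C9 forms. At the saddle point the reacting atoms form a ring of four atoms, with H8 and C9 each standing between N8 and C6. The products are `C[N:8](O)[C:9](N)=O`, a urea in which N8 now bears the carbonyl carbon C9 in place of H8, and `C=[CH2:6]`, ethene, in which C6 now bears the former H8 in place of C9. Barriers from the separated molecules, in electronic energy, in the gas phase, on geometries optimised at B3LYP-D3(BJ)/def2-SVP. Between B3LYP/def2-SVP and B3LYP-D3(BJ)/def2-SVP this step's barrier moves by -6.2 kcal/mol: from 66.2 kcal/mol to 60.0 kcal/mol. Over 90 steps of the class, computed alike, that change has a median of -6.2 kcal/mol; its middle eight tenths run from -7.7 kcal/mol to -4.5 kcal/mol: this step lies inside that span. The barrier at B3LYP/def2-SVP with the class's median added came within 1.7 kcal/mol of the barrier at B3LYP-D3(BJ)/def2-SVP in eight of ten or more of these steps: allow for as much on a next step of the class. This step itself: 66.2 kcal/mol at B3LYP/def2-SVP against 60.0 kcal/mol at B3LYP-D3(BJ)/def2-SVP, 6.2 kcal/mol apart; with the median added 60.0 kcal/mol, 0.0 kcal/mol apart: within the allowance. This step is one of the 90 steps counted.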